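Good morning, everyone; take the two partners and read what sits on the reacting atoms. In `CC[N+:1](=[CH2:8])[O-:5]` you have N1 in the middle: it carries an ethyl group and the positive charge, it is double-bonded to the methylene carbon C8, and it is single-bonded to O5, which carries the negative charge. So C8, N1 and O5 make a chain of three atoms, with C8 and O5 as its ends. What about the other partner? In `C[C:7](C)=[CH:6]CC#N` the double bond runs between C6 and C7. C7 holds two methyl groups and no hydrogen. C6 holds one hydrogen and a cyanomethyl group. Notice that the two ends of the alkene differ: one carbon has two methyl groups, the other has a single carbon substituent.

Now draw the new connections, and you arrive at `CC[N:1]1[CH2:8][C@@H:6](CC#N)[C:7](C)(C)[O:5]1`. What has changed there? Two bonds form, C8-C6 and O5-C7. Follow the atoms round and you get a five-membered ring: N1, C8, C6, C7, O5, and back to N1. C8-N1 drops to a single bond. C6-C7 drops to a single bond. The formal charges on N1 and O5 are gone. C7 now holds its two methyl groups and O5, C6 holds the cyanomethyl group and C8, and N1 keeps its ethyl group.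

The step drawn here, read from left to right, is a 1,3-dipolar cycloaddition of a nitrone to an alkene. The path you are following is the endo one, with the cyanomethyl group as reference.

Now we walk along that path. Keep this in mind for every number: the setting, unless another is named: electronic energy, B3LYP-D3(BJ)/def2-SVP, the gas phase, with a barrier measured from the complex of the two partners. Also, by bond order is meant the Wiberg bond order in the IAO basis.

How far does C8 stand from C6, and O5 from C7, at the opening of the stretch in which the bonds change? In the calculation, 3% into the stretch of the path in which the bonds change, the electronic energy at B3LYP-D3(BJ)/def2-SVP in the gas phase stands at 7.5 kcal/mol above the complex of the two partners; C8-C6 is 2.74 Å long (bond order 0.05), O5-C7 is 2.55 Å long (0.05).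

Where does the transition state lie? The transition state lies at 49% of the stretch of the path in which the bonds change. How high is the barrier? The calculation gives a barrier that comes to 17.7 kcal/mol above the complex of the two partners, in electronic energy at B3LYP-D3(BJ)/def2-SVP in the gas phase. Beside it stands a barrier that comes to 20.3 kcal/mol above the complex of the two partners, in electronic energy at ωB97M-V/def2-TZVP//B3LYP-D3(BJ)/def2-SVP in the gas phase.

How far have the two forming bonds come at that saddle point? At the transition state the two forming bonds stand, on average, at 39% of their change in bond order; under 40% counts as early and over 60% as late, so it is early; the per cent of the stretch measures something else, the place on the way. The path has a single stage.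

What do C8-C6 and O5-C7 look like on the other side of the saddle point? 75% into the stretch of the path in which the bonds change, the electronic energy at B3LYP-D3(BJ)/def2-SVP in the gas phase stands at 6.5 kcal/mol above the complex of the two partners; C8-C6 is 1.79 Å long (bond order 0.80), O5-C7 is 1.89 Å long (0.62). At 75% of that stretch the path is not yet at its end: the energy there lies 24.4 kcal/mol above the minimum at the product end of the path. The step as drawn carries a reaction energy that comes to -17.9 kcal/mol between the minima at the two ends of the path, in electronic energy at B3LYP-D3(BJ)/def2-SVP in the gas phase.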